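We begin at the reactant end of the path, with every bond as the left side of this scheme draws it: `O=C1CC[N+:8](=[CH2:4])[N-:1]1.Fc1ccc([C:6]#[CH:7])cc1>>O=C1CC[N:8]2[CH2:4][CH:7]=[C:6](c3ccc(F)cc3)[N:1]12`. As drawn, from left to right, this step is a 1,3-dipolar cycloaddition of an azomethine imine to an alkyne.

Let us read the left side slowly. One partner, `[CH2:4]=[N+:8]1CCC(=O)[N-:1]1`, is a five-membered ring with two nitrogens next to each other. N8 carries the formal positive charge and holds C4, a methylene end outside the ring, by a double bond. N1 carries the formal negative charge and is bonded to the carbonyl carbon of the ring. Two ring methylene groups lead from that carbonyl carbon back to N8. The other partner, `[CH:7]#[C:6]c1ccc(F)cc1`, has a triple bond between C6 and C7. C6 bears the fluorinated benzene ring, and C7 bears the terminal hydrogen.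

Now the right side. Two bonds form, C4-C7 and N1-C6. C4-N8 drops to a single bond. C7-C6 is triple on the left and double on the right. The carbonyl group and the fluorinated ring stay as drawn on both sides. The product is two five-membered rings that share the bond between the two nitrogens.

Two conventions go on the board. The bond orders are of Wiberg's kind, in the IAO basis. Unless something else is named, barriers are counted from the complex of the two partners and given in electronic energy, in the gas phase, at B3LYP-D3(BJ)/def2-SVP.

We look at the pair C4 and C7, and at the pair N1 and C6. 1% into the stretch of the path in which the bonds change, the electronic energy at B3LYP-D3(BJ)/def2-SVP in the gas phase stands at 7.3 kcal/mol above the complex of the two partners; C4-C7 is 2.63 Å long (bond order 0.07), N1-C6 is 2.76 Å long (0.04).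

Where does the transition state lie? The transition state lies at 29% of the stretch of the path in which the bonds change. How far have the bond changes come there? Judged by how far the bond changes have come at the transition state, 26% on average (under 40% early, over 60% late), the transition state is early; the per cent of the stretch says where it lies on the way, which is another measure. Which of the two new bonds has come further at that saddle point? At the transition state, N1-C6 is less advanced than C4-C7.

How high is the saddle point? The calculation finds a barrier that comes to 13.3 kcal/mol above the complex of the two partners, in electronic energy at B3LYP-D3(BJ)/def2-SVP in the gas phase. Beside it we write a barrier that comes to 17.5 kcal/mol above the complex of the two partners, in electronic energy at ωB97M-V/def2-TZVP//B3LYP-D3(BJ)/def2-SVP in the gas phase.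

Do C4-C7 and N1-C6 change together, or one after the other? Along the path C4-C7 changes before N1-C6. C4-C7 is half changed at 35% of the stretch of the path in which the bonds change, and N1-C6 is half changed at 68% of that stretch. The path runs in one stage.

We return to the pair C4 and C7 and the pair N1 and C6 once more. 76% into the stretch of the path in which the bonds change, the electronic energy at B3LYP-D3(BJ)/def2-SVP in the gas phase stands at 12.4 kcal/mol below the complex of the two partners; C4-C7 is 1.55 Å long (bond order 0.96), N1-C6 is 1.93 Å long (0.65). From the point at 76% of that stretch the energy has 37.5 kcal/mol yet to fall to the minimum at the product end of the path. For the step as drawn we have a reaction energy that comes to -49.9 kcal/mol between the minima at the two ends of the path, in electronic energy at B3LYP-D3(BJ)/def2-SVP in the gas phase.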